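`O=[N+]([O-])c1cccc([C:6]2=[C:2](C(F)(F)F)[CH2:3][C:9](=[O:5])[CH2:1]2)c1`

I look at the groups before anything else. The aryl ring with its nitro group sits on C6. The trifluoromethyl group sits on C2. C6 and C2 share the double bond of the ring. Next to them stand the methylene carbons, C1 on C6 and C3 on C2. Both methylenes are bonded to the carbonyl carbon C9, which carries O5. The ring has five atoms. Now the whole step as drawn: `O=[N+]([O-])c1cccc([C:6]2=[C:2](C(F)(F)F)[CH2:3][C:9](=[O:5])[CH2:1]2)c1>>[O+:5]#[C-:9].O=[N+]([O-])c1cccc([C:6](=[CH2:1])[C:2](C(F)(F)F)=[CH2:3])c1`. The step drawn here, read from left to right, is a cheletropic loss of carbon monoxide from a cyclic ketone to a diene.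

I read the changes off the drawing. C1-C9 breaks. C3-C9 breaks. C9 leaves with O5 as carbon monoxide. C1-C6 rises to a double bond. C2-C3 rises to a double bond. C6-C2 drops to a single bond. Both groups end up on the inner carbons of the diene.

Next I ask how high the climb is. The forecaster reasoned that two strong carbon-carbon single bonds must lengthen at once. It reasoned that this would happen before the triple bond of carbon monoxide and the diene conjugation had developed. The forecaster expected the step to be uphill in electronic energy. The new conjugation and the triple bond should only partly pay for the two broken single bonds.

Now I need a convention. The level is ωB97M-V/def2-TZVP//B3LYP-D3(BJ)/def2-SVP in the gas phase and the energies are given in electronic energy, unless something else is named; a barrier is counted from the reactant at its lowest located minimum. The climb itself comes out as a 56.0 kcal/mol barrier in electronic energy above the reactant at its lowest located minimum at ωB97M-V/def2-TZVP//B3LYP-D3(BJ)/def2-SVP in the gas phase. As for its height, the blind forecast of 50.0 kcal/mol for the barrier in electronic energy above the reactant at its lowest located minimum at ωB97M-V/def2-TZVP//B3LYP-D3(BJ)/def2-SVP in the gas phase lies 6.0 kcal/mol under the calculated value.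

I keep the same geometries and change the method. With the saddle point and the minima on both sides kept as optimised at B3LYP-D3(BJ)/def2-SVP, the barrier in electronic energy above the reactant at its lowest located minimum in the gas phase comes to 54.9 kcal/mol at B3LYP-D3(BJ)/def2-SVP, 55.0 kcal/mol at B3LYP/6-31G(d), 53.3 kcal/mol at B3LYP-D3(BJ)/6-31G(d), 63.1 kcal/mol at ωB97X-D/def2-SVP and 56.0 kcal/mol at ωB97M-V/def2-TZVP. I take each method against the geometry's own level, one at a time. In electronic energy in the gas phase, the change from B3LYP-D3(BJ)/def2-SVP to B3LYP/6-31G(d)//B3LYP-D3(BJ)/def2-SVP moves the barrier, counted from the reactant at its lowest located minimum, by 0.1 kcal/mol, which counts as about the same. Next, in electronic energy in the gas phase, the change from B3LYP-D3(BJ)/def2-SVP to B3LYP-D3(BJ)/6-31G(d)//B3LYP-D3(BJ)/def2-SVP lowers the barrier, counted from the reactant at its lowest located minimum, by 1.6 kcal/mol. Then, in electronic energy in the gas phase, the change from B3LYP-D3(BJ)/def2-SVP to ωB97X-D/def2-SVP//B3LYP-D3(BJ)/def2-SVP raises the barrier, counted from the reactant at its lowest located minimum, by 8.1 kcal/mol.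

I turn to the medium now. Four continuum settings remain. Going from the gas phase to a conductor-like polarizable continuum model of toluene at B3LYP-D3(BJ)/def2-SVP, in electronic energy, raises the barrier, counted from the reactant at its lowest located minimum, by 1.2 kcal/mol. Next, going from the gas phase to the SMD (solvation model based on density) continuum model of toluene at B3LYP-D3(BJ)/def2-SVP, in electronic energy, raises the barrier, counted from the reactant at its lowest located minimum, by 3.5 kcal/mol. I move on to the third setting: going from the gas phase to a conductor-like polarizable continuum model of acetonitrile at B3LYP-D3(BJ)/def2-SVP, in electronic energy, raises the barrier, counted from the reactant at its lowest located minimum, by 2.1 kcal/mol. The fourth is this: going from the gas phase to the SMD (solvation model based on density) continuum model of acetonitrile at B3LYP-D3(BJ)/def2-SVP, in electronic energy, raises the barrier, counted from the reactant at its lowest located minimum, by 4.4 kcal/mol.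

Now I follow the step to its end. The path ends with a 24.2 kcal/mol reaction energy in electronic energy between the minima at the two ends of the path at ωB97M-V/def2-TZVP//B3LYP-D3(BJ)/def2-SVP in the gas phase. The geometry's own level has a 29.2 kcal/mol reaction energy in electronic energy between the minima at the two ends of the path at B3LYP-D3(BJ)/def2-SVP in the gas phase. The separated molecules come to a 25.6 kcal/mol reaction energy in electronic energy between the separate, relaxed molecules of the two sides at ωB97M-V/def2-TZVP//B3LYP-D3(BJ)/def2-SVP in the gas phase. The blind forecast of 12.0 kcal/mol for the reaction energy in electronic energy between the separate, relaxed molecules of the two sides at ωB97M-V/def2-TZVP//B3LYP-D3(BJ)/def2-SVP in the gas phase lies 13.6 kcal/mol under the calculated value.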